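Start with the groups on the reacting atoms, as drawn: `CC(=O)[CH:5]=[N+:9]=[N-:6].C[C:4](C1CC1)=[CH2:3]>>CC(=O)[C@H:5]1[N:9]=[N:6][C@:4](C)(C2CC2)[CH2:3]1`. On the left stands the diazo compound `CC(=O)[CH:5]=[N+:9]=[N-:6]`. Its carbon end, C5, carries one hydrogen and an acetyl group, so a carbonyl carbon with a methyl group on it sits right next to C5. The nitrogen chain runs from C5 to N9 to N6, with a formal plus charge on N9 and a formal minus charge on N6. The other partner, the alkene `[CH2:3]=[C:4](C)C1CC1`, has two quite different ends. C3 is a bare methylene end with two hydrogens. C4 carries a methyl group and a cyclopropyl group, and it has no hydrogen. The cyclopropyl group is a three-membered carbon ring, joined to C4 by a single bond.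

As drawn, from left to right, this step is a 1,3-dipolar cycloaddition of a diazo compound to an alkene.

Now the bookkeeping for the step, atom by atom. Two bonds form: C5-C3 joins the diazo carbon to the methylene end, and N6-C4 joins the terminal nitrogen to the substituted alkene carbon. Nothing breaks outright. C5-N9 drops to a single bond, and C3-C4 drops to a single bond. N9 and N6 are joined by a double bond in both drawings, so the drawn structures show no change there. The formal charges on N9 and N6 are gone in the product, `CC(=O)[C@@H:5]1[CH2:3][C@@:4](C)(C2CC2)[N:6]=[N:9]1`, a neutral five-membered ring holding two adjacent nitrogens and three carbons. Going round that ring: C5, N9, N6, C4, C3, and back to C5.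

The substituents stay where they started. The acetyl group and the hydrogen remain on C5, and the methyl and cyclopropyl groups remain on C4, so the new bond from N6 ends at a carbon with no hydrogen on it. The methylene carbon C3 now lies between C5 and C4. Both C5 and C4 are stereocentres in the product as drawn. At the saddle point the reacting atoms C3, C4, C5, N6 and N9 form a ring of five atoms, and the acetyl group's carbonyl is turned s-trans to the reacting C5-N9 double bond.

How far a bond has come means the share that it has made of its change in Wiberg bond order between the path's two ends; energies are electronic, at B3LYP-D3(BJ)/def2-SVP, in the gas phase, counted from the complex of the two partners. 21.6 kcal/mol is the barrier, -19.1 kcal/mol the reaction energy. At the saddle point C5-C3 measures 2.21 Å (bond order 0.36) and N6-C4 measures 2.22 Å (bond order 0.31). At the saddle point the two forming bonds have come 35% of their way on the mean; its class, 657 steps computed alike, has a median of 34%, with eight of ten from 27% to 39%: this step lies inside that span. Cut in two at their median reaction energy, -23.3 kcal/mol, these steps part so: the more downhill half has its saddle points at a median of 32%, the other half at 37%: in this class the bonds have come less far at the saddle points of the more downhill steps; this step is of the less downhill half. The 87 classes computed alike, cut in three by their median reaction energies: in the most downhill third (-107.9 kcal/mol to -31.5 kcal/mol) the classes' saddle points lie at a median of 27%, in the middle third at 39%, in the third at the uphill end (-9.5 kcal/mol to +39.7 kcal/mol) at 51%; this step's class, at -23.3 kcal/mol, is of the middle third; for related steps textbooks know this direction, the more downhill the earlier the saddle point, as the Hammond postulate. In this step's class the bonds have come within 7 points of the class's median in eight of ten or more of the steps: so much to allow for on a next step of the class; less far the more downhill that next step is. For steps of this kind the more reliable ωB97M-V/def2-TZVP puts the reaction energy about 8 kcal/mol lower than B3LYP-D3(BJ)/def2-SVP does, which would make it about -27 kcal/mol for this step. At ωB97M-V/def2-TZVP the median reaction energy for this step's class would be about -31 kcal/mol in place of -23.3 kcal/mol.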